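`C[S@:2](=[O:1])[C@:9](C)(c1ccc(C(F)(F)F)cc1)[CH3:7]`

The bonds to be made and broken are these: H7-O1 has to be made, and H7-C7 and C9-S2 have to be broken, in the step `C[S@:2](=[O:1])[C@:9](C)(c1ccc(C(F)(F)F)cc1)[CH3:7]>>C[S:2][OH:1].C[C:9](c1ccc(C(F)(F)F)cc1)=[CH2:7]`.

The step drawn here, read from left to right, is a sulfoxide syn elimination.

The left side is one neutral molecule, a sulfoxide. Its sulfur, S2, bears a methyl group, the oxygen O1 and the carbon C9, and the sulfur-oxygen link is drawn as a double bond. S2 is also drawn as a stereocentre, with a defined configuration. C9 is a quaternary carbon, bonded to S2, to two methyl groups and to a benzene ring that has a trifluoromethyl group in the para position. One of those two methyl groups is C7, and H7 is one of its three hydrogens.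

The right side is two neutral molecules. One is methanesulfenic acid, where the former H7 sits on O1 as the hydrogen of a hydroxyl group and the sulfur-oxygen link is drawn as a single bond. S2 has two neighbours in this molecule and carries no stereo mark. The other is an alkene, a propene with the substituted benzene ring on its central carbon. In this alkene, C7 is a methylene end with two hydrogens, and C7-C9 rises to a double bond. S2 and C9 belong to separate molecules on this side.

The geometries, the harmonic frequencies and the energies all come from one level, B3LYP-D3(BJ)/def2-SVP in the gas phase; throughout this class one molecule becomes two; both reaction energies are differences between the separate, relaxed molecules of the two sides, product side less reactant side.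

This step's reaction energy is 12.3 kcal/mol in electronic energy and 10.0 kcal/mol with zero-point energy: a correction of -2.3 kcal/mol.

The correction is a change in zero-point energy, the energy that every vibration keeps even at absolute zero: two molecules made from one have fewer vibrations together than the one had.

Leaving the class aside and counting all 8,144 computed steps in which one molecule becomes two, none larger than 24 non-hydrogen atoms, the corrections have their median at -3.8 kcal/mol; -5.0 kcal/mol to -2.4 kcal/mol holds four in five; a step of an unknown class can go by this: take 3.8 kcal/mol off its electronic reaction energy, give or take 1.4 kcal/mol.

Among 93 counted steps of this class the median correction is -2.9 kcal/mol; -3.2 kcal/mol to -2.5 kcal/mol holds four in five; the step told here stands over that range.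

To estimate the reaction energy with zero-point energy of a further step of this class, take 2.9 kcal/mol off its electronic reaction energy and allow 0.4 kcal/mol, that range's farthest reach from its median; the margins told here describe the correction's spread, not the reaction energy's accuracy.

This step by the coarser rule: 8.5 kcal/mol, against 10.0 kcal/mol from the calculation, a gap of 1.5 kcal/mol, outside that rule's margin of 1.4 kcal/mol.

The class's rule yields 12.3 kcal/mol less 2.9 kcal/mol, that is 9.4 kcal/mol, and leaves 0.6 kcal/mol to the computed 10.0 kcal/mol: outside the class's margin of 0.4 kcal/mol; on this step the class's rule is the closer of the two.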